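Take the bonds that have to be made and broken in `CC(=O)N(C)[C:9](=[CH2:7])[CH2:1][O:8][C:2](C(F)(F)F)=[NH:3]>>CC(=O)N(C)[C:9]([CH2:7][NH:3][C:2](C(F)(F)F)=[O:8])=[CH2:1]`: N3-C7 has to form and O8-C1 has to break. As drawn, from left to right, this step is a [3,3]-sigmatropic rearrangement of an allylic imidate to an amide (the Overman type). What stands on the left? The imidate. Its carbon C2 carries a trifluoromethyl group, a double bond to N3 and a single bond to O8, and N3 holds one hydrogen. O8 is bonded to C1, a methylene carbon, and C1 is bonded to C9. C9 has a double bond to C7, the methylene end of the alkene, and it also carries a nitrogen that bears a methyl group and an acetyl group. Now count the atoms of the chain N3, C2, O8, C1, C9, C7: you get six, and the new bond N3-C7 joins its two ends. What stands on the right? The amide. You find N3 bonded to C2 and to C7, with its one hydrogen, and C7 is now a methylene carbon singly bonded to C9. Which other bonds change in the drawing? C2-O8 rises to a double bond, which makes O8 a carbonyl oxygen bonded to C2 alone, and N3-C2 drops to a single bond. On the carbon side, C9-C7 drops to a single bond and C1-C9 rises to a double bond, and C1 is now the methylene end of the alkene. All energies are electronic energies in the gas phase; by reaction energy is meant the difference between the reactant and the product, each at its lowest located minimum; both levels are run on one set of geometries, from B3LYP-D3(BJ)/def2-SVP. From B3LYP-D3(BJ)/def2-SVP to ωB97M-V/def2-TZVP this step's reaction energy goes from -22.9 kcal/mol to -20.4 kcal/mol: the reaction energy shifts by +2.5 kcal/mol. Among the 279 steps counted for this class, the median shift is +2.6 kcal/mol and eight of ten fall between +0.6 kcal/mol and +4.7 kcal/mol; this step, one of those counted, lies inside that span. For a further step of this class, the class's rule gives that step's reaction energy at ωB97M-V/def2-TZVP as the one at B3LYP-D3(BJ)/def2-SVP plus 2.6 kcal/mol, usually to within 2.1 kcal/mol, that span's farthest reach from its median; that margin is on the change of level alone. On this step: -22.9 kcal/mol plus 2.6 kcal/mol gives -20.3 kcal/mol, against -20.4 kcal/mol at ωB97M-V/def2-TZVP, 0.1 kcal/mol away, inside the margin.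

How often such an estimate holds was counted on some computed cases of the class; for further cases it may hold less often.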